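`COC(=O)[C:8](/[CH:9]=[N:3]/c1ccccc1)=[N+:1]=[N-:7]`

Four bonds have to be watched on the way from left to right, N3-N7, C9-C8, N3-C9 and N1-N7, and all four lie in this reaction: `COC(=O)[C:8](/[CH:9]=[N:3]/c1ccccc1)=[N+:1]=[N-:7]>>COC(=O)[c:8]1[cH:9][n:3](-c2ccccc2)[n:7][n:1]1`. The step drawn here, read from left to right, is a ring closure of an alpha-diazoimine to a 1,2,3-triazole.

Start with the left side. The reactant is one molecule, and the phenyl group holds its one ring. Read along the backbone, the reacting atoms run N7, N1, C8, C9, N3. N7 is the end nitrogen of the diazo group and carries the negative charge as drawn. N1 is the middle nitrogen of that group and carries the positive charge. C8 is the diazo carbon, C9 is the imine carbon and N3 is the imine nitrogen. Nothing is added and nothing leaves: the right side holds the same atoms, so the whole change happens inside this one molecule.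

The one new bond is N3-N7. It joins the two ends of that chain, so a ring closes. The product's triazole ring has five atoms. Write that ring with alternating single and double bonds, and C9-C8 rises to a double bond while N3-C9 and C8-N1 each drop to a single bond. N1-N7 is a double bond in the diazo group as drawn and a double bond again in that way of writing the ring, so the drawing alone shows no change there; the computed bond orders put it on the list of bonds that change all the same. The two formal charges on N1 and N7 are gone on the right side.

Now the groups at the reacting atoms. C8 carries the methyl ester group on both sides, joined through its carbonyl carbon. C9, right next to it, carries one hydrogen on both sides. N3 carries the phenyl group on both sides, joined directly through a ring carbon. N1 and N7 carry no group at all. In the product they stand side by side as bare ring nitrogens, with N1 bonded to the ester-bearing C8 and N7 bonded to the phenyl-bearing N3.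

Energies are electronic, at B3LYP-D3(BJ)/def2-SVP in the gas phase, counted from the minimum at the reactant end of the path; how far a bond has come means the share made of its change in Wiberg bond order between the path's two ends. 7.1 kcal/mol is the barrier, -14.1 kcal/mol the reaction energy. The saddle point has N3-N7 at 2.26 Å (bond order 0.31). The forming bond has come 23% of its way at the saddle point; the 54 steps of its class computed alike show a median of 20%, eight of ten between 16% and 23%: this step lies at the upper edge of that span, within a point of its end. Of these steps the half with a reaction energy of -22.4 kcal/mol or under has its saddle points at a median of 19%, the other half at 21%: in this class the bonds have come less far at the saddle points of the more downhill steps; this step is of the less downhill half. Beside two other classes computed alike, from the most downhill on, each with its median reaction energy and the median of how far the bonds have come at its saddle points: 118 steps of the kind a 1,3-dipolar cycloaddition of a nitrile oxide to an alkyne: -76.2 kcal/mol, 18%; this step's own class, 54 steps: -22.4 kcal/mol, 20%; 34 steps of the kind a Nazarov cyclisation: -2.8 kcal/mol, 45%. A next step of this step's class has 4 points to allow for around the class's median: eight of ten or more of its steps keep within that; less far the more downhill that next step is.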